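What sits on the reacting atoms? Look at `CC[C:4]#[N+:3][S-:2]`: C4 carries an ethyl group and is triply bonded to N3, which has a formal plus charge, and N3 is bonded to S2, which has a formal minus charge. Now look at `CC(C)(C)[C:1]#[CH:5]`: C1 carries a tert-butyl group, and C5 carries a hydrogen.

The whole step is drawn as `CC[C:4]#[N+:3][S-:2].CC(C)(C)[C:1]#[CH:5]>>CC[c:4]1[n:3][s:2][c:1](C(C)(C)C)[cH:5]1`. Which bonds must form? Two of them, C4-C5 and S2-C1. The product `CCc1cc(C(C)(C)C)sn1` therefore has a ring of five atoms, with the ethyl group and the tert-butyl group as its substituents.

The step drawn here, read from left to right, is a 1,3-dipolar cycloaddition of a nitrile sulfide to an alkyne.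

The saddle point and the minima on both sides of it were optimised at B3LYP-D3(BJ)/def2-SVP, and every other level you meet here is a single point on those structures. So you have two open questions. How high is the barrier at each level? And what reaction energy does each level give?

The level is B3LYP-D3(BJ)/def2-SVP in the gas phase and the energies are given in electronic energy, unless something else is named; a barrier is counted from the separated molecules. For this saddle point, the calculation gives a barrier of 5.6 kcal/mol in electronic energy above the separated molecules at B3LYP-D3(BJ)/def2-SVP in the gas phase. What does a second basis set give? You find a barrier of 5.9 kcal/mol in electronic energy above the separated molecules at B3LYP-D3(BJ)/6-31G(d)//B3LYP-D3(BJ)/def2-SVP in the gas phase. Staying with that basis set, you next meet a barrier of 13.5 kcal/mol in electronic energy above the separated molecules at B3LYP/6-31G(d)//B3LYP-D3(BJ)/def2-SVP in the gas phase. Another functional in that basis set brings a barrier of 10.3 kcal/mol in electronic energy above the separated molecules at M06-2X/6-31G(d)//B3LYP-D3(BJ)/def2-SVP in the gas phase. Back on the basis set of the geometry, the saddle point has a barrier of 5.3 kcal/mol in electronic energy above the separated molecules at PBE0-D3(BJ)/def2-SVP//B3LYP-D3(BJ)/def2-SVP in the gas phase. The final level has a basis set of its own, and there you read a barrier of 11.1 kcal/mol in electronic energy above the separated molecules at ωB97M-V/def2-TZVP//B3LYP-D3(BJ)/def2-SVP in the gas phase.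

Now the reaction energies, in the same order. You begin with a reaction energy of -81.0 kcal/mol in electronic energy between the separate, relaxed molecules of the two sides at B3LYP-D3(BJ)/def2-SVP in the gas phase. Then comes a reaction energy of -80.8 kcal/mol in electronic energy between the separate, relaxed molecules of the two sides at B3LYP-D3(BJ)/6-31G(d)//B3LYP-D3(BJ)/def2-SVP in the gas phase. Next stands a reaction energy of -71.9 kcal/mol in electronic energy between the separate, relaxed molecules of the two sides at B3LYP/6-31G(d)//B3LYP-D3(BJ)/def2-SVP in the gas phase. After that you have a reaction energy of -81.9 kcal/mol in electronic energy between the separate, relaxed molecules of the two sides at M06-2X/6-31G(d)//B3LYP-D3(BJ)/def2-SVP in the gas phase. The next entry is a reaction energy of -91.4 kcal/mol in electronic energy between the separate, relaxed molecules of the two sides at PBE0-D3(BJ)/def2-SVP//B3LYP-D3(BJ)/def2-SVP in the gas phase. The series closes with a reaction energy of -84.9 kcal/mol in electronic energy between the separate, relaxed molecules of the two sides at ωB97M-V/def2-TZVP//B3LYP-D3(BJ)/def2-SVP in the gas phase.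

How far does each barrier lie from the one at the level of the geometry? Go through the levels once more. For the second basis set, in electronic energy in the gas phase, the change from B3LYP-D3(BJ)/def2-SVP to B3LYP-D3(BJ)/6-31G(d)//B3LYP-D3(BJ)/def2-SVP moves the barrier, counted from the separated molecules, by 0.3 kcal/mol, which counts as about the same. Next, in electronic energy in the gas phase, the change from B3LYP-D3(BJ)/def2-SVP to B3LYP/6-31G(d)//B3LYP-D3(BJ)/def2-SVP raises the barrier, counted from the separated molecules, by 7.9 kcal/mol. Then, in electronic energy in the gas phase, the change from B3LYP-D3(BJ)/def2-SVP to M06-2X/6-31G(d)//B3LYP-D3(BJ)/def2-SVP raises the barrier, counted from the separated molecules, by 4.7 kcal/mol. Back on the basis set of the geometry, in electronic energy in the gas phase, the change from B3LYP-D3(BJ)/def2-SVP to PBE0-D3(BJ)/def2-SVP//B3LYP-D3(BJ)/def2-SVP moves the barrier, counted from the separated molecules, by 0.3 kcal/mol, which counts as about the same. Finally, in electronic energy in the gas phase, the change from B3LYP-D3(BJ)/def2-SVP to ωB97M-V/def2-TZVP//B3LYP-D3(BJ)/def2-SVP raises the barrier, counted from the separated molecules, by 5.5 kcal/mol.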